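Which number am I supposed to quote as "the barrier" for this step?

Let us look at the drawing together before we touch any energy: `C[Si](C)(C)C[C:6]([C:2](C)=[CH2:1])=[N+:8]=[N-:9]>>C[Si](C)(C)C[C:6]1=[C:2](C)[CH2:1][N:9]=[N:8]1`. On the left, C6 carries the diazo group, with N8 bonded to C6 and N9 at the outer end. The formal plus charge stands on N8 and the formal minus charge on N9. C6 also bears a trimethylsilylmethyl group, and its remaining neighbour is C2. C2 carries a methyl group and is double-bonded to C1, a methylene end.

The step drawn here, read from left to right, is a 1,5-electrocyclisation of a vinyldiazo compound to a 3H-pyrazole.

Now read across the arrow. C1-N9 forms, and it is the one new bond. C2-C6 rises to a double bond. C1-C2 drops to a single bond. C6-N8 drops to a single bond. The drawn product has a five-membered ring.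

That gives us the questions to ask. How high is the climb to the saddle point? From which starting point is it counted? What happens to the number when the level of theory changes? Where does the step end?

We need a convention to start with: unless something else is named, an energy here is an electronic energy at ωB97M-V/def2-TZVP on geometries from B3LYP-D3(BJ)/def2-SVP in the gas phase, and a barrier is counted from the reactant at its lowest located minimum. For the saddle point of this step, the calculation puts the climb at a barrier of 24.6 kcal/mol in electronic energy above the reactant at its lowest located minimum at ωB97M-V/def2-TZVP//B3LYP-D3(BJ)/def2-SVP in the gas phase.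

Keep the same saddle point and take another starting point. The path itself ends in a minimum on the reactant side, and that minimum can serve as the zero. Counted from there, the step has a barrier of 23.0 kcal/mol in electronic energy above the minimum at the reactant end of the path at ωB97M-V/def2-TZVP//B3LYP-D3(BJ)/def2-SVP in the gas phase. Each of the two numbers is a correct answer, provided you name its zero.

Now keep the geometries and the zero, and change only the level. On the geometries optimised at B3LYP-D3(BJ)/def2-SVP, the saddle point's and those of the minima on both sides, the barrier in electronic energy above the reactant at its lowest located minimum in the gas phase comes to 24.3 kcal/mol at B3LYP-D3(BJ)/def2-SVP, 27.4 kcal/mol at M06-2X/6-311+G(d,p), 26.6 kcal/mol at M06-2X/6-31G(d), 25.0 kcal/mol at ωB97X-D/6-311+G(d,p) and 24.6 kcal/mol at ωB97M-V/def2-TZVP.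

You can also compare each of these with the level that produced the geometries. Set against B3LYP-D3(BJ)/def2-SVP, M06-2X/6-311+G(d,p)//B3LYP-D3(BJ)/def2-SVP raises the barrier, counted from the reactant at its lowest located minimum, by 3.1 kcal/mol, both in electronic energy in the gas phase. Next, set against B3LYP-D3(BJ)/def2-SVP, M06-2X/6-31G(d)//B3LYP-D3(BJ)/def2-SVP raises the barrier, counted from the reactant at its lowest located minimum, by 2.3 kcal/mol, both in electronic energy in the gas phase. And set against B3LYP-D3(BJ)/def2-SVP, ωB97X-D/6-311+G(d,p)//B3LYP-D3(BJ)/def2-SVP moves the barrier, counted from the reactant at its lowest located minimum, by 0.7 kcal/mol, which counts as about the same, both in electronic energy in the gas phase.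

That leaves the question of where the step leads.

The step has a -13.2 kcal/mol reaction energy in electronic energy between the minima at the two ends of the path at B3LYP-D3(BJ)/def2-SVP in the gas phase.

It also has a -19.7 kcal/mol reaction energy in electronic energy between the minima at the two ends of the path at ωB97M-V/def2-TZVP//B3LYP-D3(BJ)/def2-SVP in the gas phase.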